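`O=[S:9]1(=O)[CH2:10][CH:7]=[CH:1][CH:2]=[C:8](c2ncco2)[CH2:5]1`

Look at C10-S9 and C5-S9 in `O=[S:9]1(=O)[CH2:10][CH:7]=[CH:1][CH:2]=[C:8](c2ncco2)[CH2:5]1>>O=[S:9]=O.c1coc([C:8](/[CH:2]=[CH:1]\[CH:7]=[CH2:10])=[CH2:5])n1`: what has to happen to these two bonds, and what has to be made?

As drawn, from left to right, this step is a cheletropic loss of sulfur dioxide from a 2,7-dihydrothiepine 1,1-dioxide to a hexa-1,3,5-triene whose middle double bond is cis along the chain.

Start with the molecule on the left, `O=[S:9]1(=O)[CH2:10][CH:7]=[CH:1][CH:2]=[C:8](c2ncco2)[CH2:5]1`. You have a seven-membered ring of one sulfur and six carbons, and the sulfur bears two oxygens. Now the two bonds you looked at: C10-S9 breaks and C5-S9 breaks. S9 leaves with its two oxygens as sulfur dioxide, `O=S=O`, the smaller of the two molecules on the right. What gets made, then? You will find the new bonding between atoms that are already joined: C10-C7 rises to a double bond, C1-C2 rises to a double bond and C8-C5 rises to a double bond, while C7-C1 drops to a single bond and C2-C8 drops to a single bond. The other molecule on the right is the open chain `[CH2:10]=[CH:7]/[CH:1]=[CH:2]\[C:8](=[CH2:5])c1ncco1`, with its six carbons running C5, C8, C2, C1, C7, C10. And what sits at the reacting atoms? C5 and C10 are methylene carbons on the left and methylene ends on the right. C7, C1 and C2 each carry one hydrogen. C8 carries an oxazole ring, joined through the ring carbon between nitrogen and oxygen.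

The comparison is of electronic energies in the gas phase; one set of geometries, optimised at B3LYP-D3(BJ)/def2-SVP, serves both levels; reaction energies are differences between the separate, relaxed molecules of the two sides. From B3LYP/def2-SVP to B3LYP-D3(BJ)/def2-SVP this step's reaction energy goes from 7.3 kcal/mol to 16.6 kcal/mol; that is a shift of +9.3 kcal/mol. For this class (137 counted steps), the same change of level shifts the reaction energy by +8.9 kcal/mol in the median, by +8.4 kcal/mol to +9.9 kcal/mol in eight of ten; this step is among those counted and lies inside that span. For a further step in this class, add 8.9 kcal/mol to its reaction energy at B3LYP/def2-SVP to estimate the one at B3LYP-D3(BJ)/def2-SVP, usually to within 1.0 kcal/mol (how far the span above reaches from its median); the margin is on the shift between the two levels alone, not on how accurate either level is. Applied to this step, the rule turns 7.3 kcal/mol into 16.2 kcal/mol (plus 8.9 kcal/mol), where B3LYP-D3(BJ)/def2-SVP gives 16.6 kcal/mol, 0.4 kcal/mol away, inside the margin.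

How often such an estimate holds was counted on some computed cases of the class; for further cases it may hold less often.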